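Look at a ring of five atoms, the ring in which the bonds change at the transition state. Which atoms are they? You find them in the step as drawn: `Clc1cccc(/[CH:1]=[S+:6]/[O-:7])c1.FC(F)(F)[C:3]#[CH:5]>>FC(F)(F)[C:3]1=[CH:5][C@H:1](c2cccc(Cl)c2)[S:6][O:7]1`. From the sulfine `[O-:7]/[S+:6]=[CH:1]/c1cccc(Cl)c1` come C1, S6 and O7; from the alkyne `[CH:5]#[C:3]C(F)(F)F` come C3 and C5. As drawn, from left to right, this step is a 1,3-dipolar cycloaddition of a sulfine (a thiocarbonyl oxide) to an alkyne.

Now read the drawing atom by atom. C1 carries the chlorophenyl ring and one hydrogen, and it is doubly bonded to S6. S6 carries a formal plus charge and O7 a formal minus charge. In the alkyne, C3 carries the trifluoromethyl group and C5 carries a hydrogen. What has to happen to reach the product `FC(F)(F)[C:3]1=[CH:5][C@H:1](c2cccc(Cl)c2)[S:6][O:7]1`? Two bonds form: C1-C5 and O7-C3. C1-S6 drops to a single bond. C3 and C5, triply bonded at the start, are doubly bonded at the end. Walk round the product ring and you pass C1, C5, C3, O7 and S6: five atoms.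

How high is the pass between the two ends? That sounds like one question with one answer. Yet one and the same saddle point can be quoted as several numbers, all correct. Which energy do we mean, counted from where, and in which medium? Here is our convention: barriers are counted from the separated molecules; unless something else is named they are given in electronic energy, in the gas phase, at ωB97M-V/def2-TZVP//B3LYP-D3(BJ)/def2-SVP. For this step the calculation finds a barrier in electronic energy above the separated molecules at ωB97M-V/def2-TZVP//B3LYP-D3(BJ)/def2-SVP in the gas phase that comes to 17.1 kcal/mol.

Does that number depend on how the energy is evaluated? Keeping the structures of the saddle point and of the minima on both sides as B3LYP-D3(BJ)/def2-SVP gave them, the barrier in electronic energy above the separated molecules in the gas phase is 8.3 kcal/mol at B3LYP-D3(BJ)/def2-SVP, 15.8 kcal/mol at B3LYP-D3(BJ)/def2-TZVP, 7.4 kcal/mol at PBE0-D3(BJ)/def2-SVP, 12.4 kcal/mol at ωB97X-D/def2-SVP and 17.1 kcal/mol at ωB97M-V/def2-TZVP. Take them one at a time, against the level that supplied the geometries. What does the basis set do, with the functional held? In electronic energy in the gas phase, the change from B3LYP-D3(BJ)/def2-SVP to B3LYP-D3(BJ)/def2-TZVP//B3LYP-D3(BJ)/def2-SVP raises the barrier, counted from the separated molecules, by 7.5 kcal/mol. What about another functional on the same basis set? In electronic energy in the gas phase, the change from B3LYP-D3(BJ)/def2-SVP to PBE0-D3(BJ)/def2-SVP//B3LYP-D3(BJ)/def2-SVP moves the barrier, counted from the separated molecules, by 0.9 kcal/mol, which counts as about the same. And the remaining functional on that basis set? In electronic energy in the gas phase, the change from B3LYP-D3(BJ)/def2-SVP to ωB97X-D/def2-SVP//B3LYP-D3(BJ)/def2-SVP raises the barrier, counted from the separated molecules, by 4.1 kcal/mol.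

Last, the medium. You have two solvents here, each with two continuum models, so what happens to the barrier? Going from the gas phase to a conductor-like polarizable continuum model of acetonitrile at B3LYP-D3(BJ)/def2-SVP, in electronic energy, raises the barrier, counted from the separated molecules, by 1.6 kcal/mol. For the same solvent under its other model, going from the gas phase to the SMD (solvation model based on density) continuum model of acetonitrile at B3LYP-D3(BJ)/def2-SVP, in electronic energy, moves the barrier, counted from the separated molecules, by 0.6 kcal/mol, which counts as about the same. Now the second solvent. Going from the gas phase to a conductor-like polarizable continuum model of toluene at B3LYP-D3(BJ)/def2-SVP, in electronic energy, moves the barrier, counted from the separated molecules, by 0.9 kcal/mol, which counts as about the same. Under its other model, going from the gas phase to the SMD (solvation model based on density) continuum model of toluene at B3LYP-D3(BJ)/def2-SVP, in electronic energy, moves the barrier, counted from the separated molecules, by 0.5 kcal/mol, which counts as about the same.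

And where does the step lead? The path shows a -61.3 kcal/mol reaction energy in electronic energy between the minima at the two ends of the path at B3LYP-D3(BJ)/def2-SVP in the gas phase. The step reaches a -53.7 kcal/mol reaction energy in electronic energy between the minima at the two ends of the path at ωB97M-V/def2-TZVP//B3LYP-D3(BJ)/def2-SVP in the gas phase.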